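`C[C@@H:4]1[CH:3]=[C:8](c2ccco2)[CH2:7][C:9]1=[O:5]>>C/[CH:4]=[CH:3]/[C:8](c1ccco1)=[CH2:7].[C-:9]#[O+:5]`

`C[C@H:4]1[CH:3]=[C:8](C=O)[CH2:7][C:9]1=[O:5]>>C/[CH:4]=[CH:3]/[C:8](C=O)=[CH2:7].[C-:9]#[O+:5]`

The two reactions shown share their class: either one, taken from left to right as drawn, is a cheletropic loss of carbon monoxide from a cyclic ketone to a diene.

The single change between the two structures is the group on C8: a 2-furyl ring in the 2-furyl member, a formyl group in the formyl member. On the left-hand side of each reaction stands one molecule, a five-membered cyclic ketone with the ring atoms C4, C3, C8, C7 and C9, O5 on C9, a double bond between C3 and C8, and a methyl group on C4. On the right-hand side stand two molecules: an open-chain diene, its chain running from the methyl group through C4, C3 and C8 to C7, and carbon monoxide, made up of C9 and O5. In both members C4-C9 and C7-C9 break, so C9 is bonded to O5 alone. C4-C3 rises to a double bond, C8-C7 rises to a double bond, and C3-C8 drops to a single bond; C9-O5, drawn double on the left-hand side, is drawn triple on the right-hand side. The changed group sits directly on C8, an atom whose bonds to C3 and C7 change. On the left-hand side C7 separates C8 from C9; on the right-hand side C8 is an inner carbon of the diene, beside the methylene end C7.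

For both members the reaction energy is taken between the separate, relaxed molecules of the two sides, right-hand side less left-hand side; reaction energies are ranked with their signs, the more negative being the lower, and not ranked at 1.0 kcal/mol or less apart; the reaction energies compared come from the single level B3LYP-D3(BJ)/def2-SVP, for the gas phase; the same structures, optimised at B3LYP-D3(BJ)/def2-SVP, are used for both kinds of energy, and the harmonic frequencies come from that level; each free energy is that of ideal gases at 1 atm and 298.15 K; one molecule ends as two in both reactions: translation and rotation are gained at the cost of vibration, a gain of entropy that the free energy counts and the electronic energy does not.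

The 2-furyl member's reaction energy in electronic energy amounts to 31.7 kcal/mol, the formyl member's to 28.5 kcal/mol; the formyl member's reaction energy is the lower of the two, by 3.2 kcal/mol.

The reaction energies in free energy are 16.7 kcal/mol (the 2-furyl member) and 13.7 kcal/mol (the formyl member): the formyl member is lower in reaction energy by 3.0 kcal/mol.

The difference, the formyl member's reaction energy less the 2-furyl member's, is itself a reaction energy: that of a formal exchange, the formyl member's reaction run forwards and the 2-furyl member's run backwards.

On going from electronic energy to free energy the reaction energy of the 2-furyl member shifts by -15.0 kcal/mol, the one of the formyl member by -14.8 kcal/mol; the difference reads -3.2 kcal/mol in electronic energy and -3.0 kcal/mol in free energy and so changes by 0.2 kcal/mol.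

From 264 reactions of this class 320 pairs were formed and counted: the median sizes are 14.8 kcal/mol for the shift of a reaction energy and 0.3 kcal/mol for the change of a difference; in eight pairs out of ten the change stays at 0.7 kcal/mol or less; of 192 pairs with a lower member in electronic energy, that member is still the lower in free energy in 163, the other one in none, and the call is too close in 29; this pair was itself counted for the class.

Given a further pair from this class, the difference in electronic energy serves as the estimate in free energy, to within 0.7 kcal/mol eight times out of ten; the lower member stays the lower in 163 of 192 pairs that can be ranked; single reaction energies are shifted at least twice as much, 14.8 kcal/mol against 0.3 kcal/mol in the median; agreement between the two settings is counted; the accuracy of the harmonic treatment is a separate matter.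

For this pair the rule is off by 0.2 kcal/mol, a miss within the 0.7 kcal/mol that covers eight pairs in ten; the ranking is the same both times: the formyl member lies lower in electronic energy and in free energy.

How often such an estimate holds was counted on some computed cases of the class; for further cases it may hold less often.

B3LYP-D3(BJ)/def2-SVP puts the electronic reaction energies too high: on the same geometries ωB97M-V/def2-TZVP gives +26.7 kcal/mol for the 2-furyl member and +24.5 kcal/mol for the formyl member.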